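The forecaster saw the structures, the bonds that change, the level and the medium. It saw no number of the calculation, and I keep to that order myself: the drawing, then the reasoning, then the numbers. The drawing comes like this: `C[C:7]1=[C:9](c2cccnc2)[CH2:8][O:2][S@:4](=O)[CH2:3]1>>C[C:7]([C:9](c1cccnc1)=[CH2:8])=[CH2:3].O=[S:4]=[O:2]`. The step drawn here, read from left to right, is a retro-hetero-Diels-Alder loss of sulfur dioxide from a sultine to a diene.

I read the ring. Six atoms make it up: C3, C7, C9, C8, O2 and S4. C7 and C9 share the ring's double bond. C7 carries the methyl group. C9 carries the pyridyl group. S4 carries a second oxygen outside the ring. C3 and C8 are the two methylene carbons of the ring. Two bonds break: C3-S4 and C8-O2. C3-C7 rises to a double bond. C9-C8 rises to a double bond. C7-C9 drops to a single bond. O2-S4 gains double-bond character. The carbons leave as the diene `C=C(C)C(=C)c1cccnc1`. The sulfur leaves with both oxygens as `O=S=O`. That is my reading of the drawing, and I commit to it.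

Now the forecast. The forecaster reasoned that the carbon-sulfur bond was long and weak to begin with. It thought the carbon-oxygen bond shorter and stronger. It expected the carbon-sulfur bond to be the longer of the two at the transition state. The forecaster argued that the pyridyl group would extend conjugation into the forming double bond and ease the stretch of the carbon-oxygen bond. It reasoned that the methyl and pyridyl groups would both stabilize the developing diene. It reasoned that sulfur dioxide would be an excellent leaving fragment. The forecaster judged the height of the barrier from these points. It pictured both bonds substantially broken and expected a position central between the ring and the separated fragments.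

I go to the calculation and take one question at a time. The saddle point has a single imaginary frequency of 379i cm-1. I look at C3-S4. The optimised structures have C3-S4 at 1.90 Å at the reactant end of the path and C3-S4 at 2.32 Å at the transition state. The forecast of 2.45 Å for C3-S4 was 0.13 Å too long, which counts as a hit.

I turn next to C8-O2. Here the calculation has C8-O2 at 1.44 Å at the reactant end of the path and C8-O2 at 1.96 Å at the transition state. The forecast of 2.05 Å for C8-O2 was 0.09 Å too long, which counts as a hit.

How far have the two bonds come? Charges are IAO charges and bond orders are Wiberg bond orders in the IAO basis, at B3LYP-D3(BJ)/def2-SVP. The saddle point carries a C3-S4 bond order of 0.40 at the transition state and a C8-O2 bond order of 0.41. C3-S4 has made 53% of its change in bond order. C8-O2 has made 56% of its change in bond order. On average the two breaking bonds stand at 55% of their change in bond order. The blind forecast that the transition state would be central holds: this is a central transition state.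

I ask what the motion across the saddle looks like. Of the stretching of the two breaking bonds in the imaginary mode, C3-S4 makes up 23%. Of the stretching of the two breaking bonds in the imaginary mode, C8-O2 makes up 77%. Along the path C8-O2 and C3-S4 change together. Along the path the bonds change in one stage.

The carbon chain of the diene comes next. The saddle point holds a C3-C7 bond order of 1.40 at the transition state, a C9-C8 bond order of 1.38 and a C7-C9 bond order of 1.35.

I check the ring oxygen and the sulfur as well. The calculation has O2 with a charge of -0.56 e at the reactant end of the path and O2 with a charge of -0.68 e at the transition state. Sulfur appears as S4 with a charge of 1.24 e at the reactant end of the path and S4 with a charge of 1.24 e at the transition state.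

Now the energies. What follows is free energy (harmonic, 1 M) at ωB97M-V/def2-TZVP on geometries from B3LYP-D3(BJ)/def2-SVP in the gas phase, with each barrier counted from the reactant at its lowest located minimum, wherever nothing else is named. The transition state computed for this step is the exo one; the endo one lies lower in energy. The whole step, from reactant to products, comes to a reaction energy of -3.2 kcal/mol at ωB97M-V/def2-TZVP//B3LYP-D3(BJ)/def2-SVP in the gas phase, in free energy (harmonic, 1 M), between the separate, relaxed molecules of the two sides.

How far does a continuum around the molecule move the barrier? At B3LYP-D3(BJ)/def2-SVP, in electronic energy, the SMD (solvation model based on density) continuum model of acetonitrile in place of the gas phase moves the barrier, counted from the reactant at its lowest located minimum, by 0.4 kcal/mol: the two values count as about the same. At B3LYP-D3(BJ)/def2-SVP, in electronic energy, the SMD (solvation model based on density) continuum model of toluene in place of the gas phase moves the barrier, counted from the reactant at its lowest located minimum, by 0.4 kcal/mol: the two values count as about the same.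

That leaves the climb itself. On the geometries optimised at B3LYP-D3(BJ)/def2-SVP, the saddle point's and those of the minima on both sides, the barrier in free energy (harmonic, 1 M) above the reactant at its lowest located minimum in the gas phase comes to 19.3 kcal/mol at B3LYP-D3(BJ)/def2-SVP, 18.5 kcal/mol at B3LYP-D3(BJ)/6-31G(d), 25.4 kcal/mol at PBE0-D3(BJ)/def2-SVP, 24.2 kcal/mol at ωB97X-D/def2-TZVP and 25.0 kcal/mol at ωB97M-V/def2-TZVP. The blind forecast of 27.0 kcal/mol for the barrier in free energy (harmonic, 1 M) above the reactant at its lowest located minimum at ωB97M-V/def2-TZVP//B3LYP-D3(BJ)/def2-SVP in the gas phase was 2.0 kcal/mol too high, which counts as a hit.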